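What does it do to the barrier of this ring closure if the side chain on the alkyne ends in a difluoromethyl group in one case and a single fluorine in the other?

Let us read the drawing before we touch any number. The difluoromethyl member runs as `Fc1ccc([C:8]#[N+:7][CH2-:4])cc1.FC(F)C[C:9]#[CH:5]>>Fc1ccc([C:8]2=[N:7][CH2:4][C:9](CC(F)F)=[CH:5]2)cc1`. Both members share the partner `[CH2-:4][N+:7]#[C:8]c1ccc(F)cc1`, with a fluorophenyl ring on C8, then N7, then the methylene end C4. The other partner is `[CH:5]#[C:9]CC(F)F` in the difluoromethyl member and `[CH:5]#[C:9]CF` in the fluoro member. In each alkyne, C5 is the terminal carbon and C9 holds a methylene group. That methylene carries either the difluoromethyl group or the lone fluorine. The change therefore sits on the atom next to C9, and that atom gains no bond and loses none. Two bonds form, C8-C5 and C4-C9. C5-C9, triple in the alkyne, and N7-C8, triple in the shared partner, are both drawn double in the product `Fc1ccc(C2=NCC(CC(F)F)=C2)cc1`, which has a five-membered ring.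

What might one foresee from this alone? The forecaster reasoned that inductive withdrawal would fade by a constant factor with each intervening bond. A lone fluorine near C9 and a pair of fluorines one bond farther out should then pull on the triple bond by comparable amounts. The forecaster expected both groups to lower the alkyne's empty orbital to a similar degree. It concluded that the remaining small terms would nearly cancel and that the two barriers would come out about the same.

Energies are given in electronic energy at ωB97M-V/def2-TZVP//B3LYP-D3(BJ)/def2-SVP in the gas phase and a barrier is counted from the separated molecules, unless something else is named. The blind forecast that the two barriers would come out about the same does not hold: the barrier in electronic energy above the separated molecules at ωB97M-V/def2-TZVP//B3LYP-D3(BJ)/def2-SVP in the gas phase for the difluoromethyl member, 8.2 kcal/mol, is higher than that for the fluoro member, 5.9 kcal/mol. On the size of the gap, the blind forecast of 0.5 kcal/mol for the gap between the two barriers in electronic energy above the separated molecules at ωB97M-V/def2-TZVP//B3LYP-D3(BJ)/def2-SVP in the gas phase came out 1.8 kcal/mol too small. For the change of side chain itself, the barrier in electronic energy above the separated molecules at ωB97M-V/def2-TZVP//B3LYP-D3(BJ)/def2-SVP in the gas phase of the fluoro member lies 2.3 kcal/mol below that of the difluoromethyl member.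

Now let us go to the transition states. By bond order is meant the Wiberg bond order in the IAO basis, at B3LYP-D3(BJ)/def2-SVP. Begin with the position of the saddle point on the path: the transition state is early in both members.

The bond to ask about next is C4-C9, at the carbon that holds the side chain, and then C8-C5. At the transition state of the difluoromethyl member, C4-C9 and C8-C5 are about equally far along. Across the pair, the two members are about the same in the mean share of their change in bond order that the two forming bonds have made, the share of its change in bond order that C8-C5 has made and the share of its change in bond order that C4-C9 has made, all at the transition state. On how evenly the two new bonds change, the synchronicity at the transition state of the difluoromethyl member, 0.98, is larger than that at the transition state of the fluoro member, 0.91.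

That leaves the end of the step. Between the two sides of each reaction, the reaction energy in electronic energy between the separate, relaxed molecules of the two sides at ωB97M-V/def2-TZVP//B3LYP-D3(BJ)/def2-SVP in the gas phase for the difluoromethyl member, -97.0 kcal/mol, is higher than that for the fluoro member, -98.5 kcal/mol. Finally, the barrier in electronic energy above the separated molecules at B3LYP-D3(BJ)/def2-SVP in the gas phase for the fluoro member, 2.9 kcal/mol, is lower than that for the difluoromethyl member, 5.5 kcal/mol.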